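In the labelled reaction `C[S@:6](=[O:5])[CH2:9]/[CH:1]=[CH:8]/C1CCC1>>C[S:6][O:5][C@@H:8](C1CCC1)[CH:1]=[CH2:9]`, C8-O5 forms and C9-S6 breaks. As drawn, from left to right, this step is a [2,3]-sigmatropic rearrangement of an allylic sulfoxide or selenoxide (the Mislow-Evans type). The reactant `C[S@:6](=[O:5])[CH2:9]/[CH:1]=[CH:8]/C1CCC1` is a neutral molecule with no formal charge drawn on any atom. Its sulfur, S6, carries three groups: a methyl group, the oxygen O5 joined by a double bond, and the methylene carbon C9. The sulfur is drawn with a defined configuration. C9 holds two hydrogens and is joined to C1, and C1 is joined to C8 by a double bond; each of these two alkene carbons holds one hydrogen. C8 also bears a cyclobutyl group, a ring of four carbons, and none of the bonds in that ring changes. The double bond is drawn trans, with C9 and the cyclobutyl group on opposite sides of it. O5 is bonded to S6 alone, and C8 stands three bonds from S6 along the chain. One bond forms and one breaks, as named above, and three others change their order: C1-C9 rises to a double bond, while C8-C1 and S6-O5 each drop to a single bond. At the saddle point the reacting atoms S6, O5, C8, C1 and C9 form a ring of five atoms. No hydrogen changes its carbon, and reactant and product are isomers. New in the product `[CH2:9]=[CH:1][C@@H:8]([O:5][S:6]C)C1CCC1` are a sulfur-oxygen-carbon chain, with the methyl group on S6, and a terminal alkene with C9 as its methylene end. C8 now bears O5, and it is drawn with a defined configuration, while S6 carries no configuration mark. Counted from the reactant at its lowest located minimum; in this class one molecule passes through the saddle point; all at B3LYP-D3(BJ)/def2-SVP in the gas phase, the geometries and harmonic frequencies too. Added here is the change in zero-point energy, the energy that a molecule's vibrations keep even at absolute zero. In electronic energy 12.6 kcal/mol, with zero-point energy 11.7 kcal/mol: this reaction's correction comes to -0.9 kcal/mol. Over 114 counted reactions of the class: a median of -0.7 kcal/mol, -1.0 kcal/mol to -0.5 kcal/mol for four in five. A margin of 0.3 kcal/mol around the electronic barrier less 0.7 kcal/mol took in at least four in five of these reactions: keep it for a further reaction. What the median correction gives here, 11.9 kcal/mol, misses the computed 11.7 kcal/mol by 0.2 kcal/mol: inside the margin. With the geometries unchanged, a better level, ωB97M-V/def2-TZVP, gives this step an electronic barrier of 25.0 kcal/mol.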